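Question: in `c1(-c2[c:4]([Cl:3])nc(Cl)c(F)c2)ssc(=O)n1.c1[c:7]([O-:1])cccc1>>c1c(-c2nc(=O)ss2)[c:4]([O:1][c:7]2ccccc2)nc(c1F)Cl.[Cl-:3]`, what does C4 hold at the saddle point: O1, Cl3 or both?

In the substrate, C4 belongs to a six-membered ring that contains one nitrogen. C4 bears Cl3 and has two ring neighbours: the ring nitrogen and the ring carbon that carries the five-membered ring, which contains two sulfur atoms, a nitrogen and a carbonyl group. On the other side of the ring nitrogen stands a ring carbon with a chlorine of its own, and the next ring carbon bears the fluorine. The phenoxide has its formal negative charge on O1, which is bonded to C7 of a benzene ring.

The step is an attack by an anion on a halogen-bearing aromatic carbon.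

As drawn, C4-O1 forms and C4-Cl3 breaks, and Cl3 appears as chloride. C7-O1 is drawn as a single bond on both sides. Two questions are open. How long are the bonds at C4 at the transition state, and what are their bond orders? Which partner gives electrons?

For the carbon-chlorine bond, the calculation shows C4-Cl3 measuring 1.74 Å in the path's first minimum. The saddle point shows lengths of 1.94 Å for C4-O1 and 1.77 Å for C4-Cl3 in the transition structure. For comparison, the optimised structure of the product has C4-O1 of length 1.35 Å at the path's product end.

To put numbers on the bonding, Wiberg bond orders and charges are from GFN2-xTB. C4 holds both O1 and Cl3, with a C4-O1 bond order of 0.37 in the transition state and a C4-Cl3 bond order of 0.94. On the phenoxide side, the computation yields a C7-O1 bond order of 1.20. As for the electrons, the phenoxide has given up charge at the saddle point, and the substrate has taken up charge at the transition state.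

How high is this transition state, and where does the step finish?

OrbMol v2 (a neural network potential) gave structures and energies.

For the energies, barriers start from the partners' complex, as gas-phase electronic energy, save where noted. The calculation shows a barrier of 11.3 kcal/mol. For the products, it has a -23.0 kcal/mol reaction energy from start to end of the path, the products lying together as one complex. The path started from a single initial conformer. The potential aims to copy ωB97M-V in def2-TZVPD. The energy of the saddle point was lowered by three tenths of a kcal/mol, to agree with DFT on similar steps.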